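Which groups sit on the reacting atoms? The nitrone `C/[CH:3]=[N+:5](/C)[O-:8]` has a methyl group and a hydrogen on C3, and a methyl group on N5, which also bears O8. The alkene `C[C:6](C)=[CH:2]C(F)(F)F` has two methyl groups on C6, and a hydrogen and a trifluoromethyl group on C2. In the other member the alkene is `C[C:6](C)=[CH:2]C(F)F`, with a difluoromethyl group on C2.

What happens to these atoms? The reaction as drawn is `C/[CH:3]=[N+:5](/C)[O-:8].C[C:6](C)=[CH:2]C(F)(F)F>>C[C@@H:3]1[N:5](C)[O:8][C@H:2](C(F)(F)F)[C:6]1(C)C`. C3-C6 forms and O8-C2 forms, and a ring of five atoms closes through C3, N5, O8, C2 and C6. The path taken in each member is the exo one.

Where does the change stand? The nitrone is common to both members, as are the two methyl groups on C6. One fluorine of the trifluoromethyl group is replaced by a hydrogen. The exchanged atom sits on the carbon next to C2, and C2 gains a bond to O8.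

What should that exchange do to the barrier? The forecaster reasoned that the two members would differ mainly in the electronic pull exerted through C2. It expected the trifluoromethyl group to withdraw electrons more strongly than the difluoromethyl group. It reasoned that the accepting orbital of the alkene would then lie lower and that C2 would be more receptive to the nucleophilic oxygen O8. The forecaster concluded that the trifluoromethyl member would have the lower barrier, and it guessed a size for the gap between the two.

The level is ωB97M-V/def2-TZVP//B3LYP-D3(BJ)/def2-SVP in the gas phase, the energies are given in electronic energy and a barrier is counted from the separated molecules, unless something else is named. The blind forecast that the trifluoromethyl member would have the lower barrier does not hold: the barrier in electronic energy above the separated molecules at ωB97M-V/def2-TZVP//B3LYP-D3(BJ)/def2-SVP in the gas phase for the difluoromethyl member, 18.9 kcal/mol, is lower than that for the trifluoromethyl member, 20.0 kcal/mol. For the gap itself, the blind forecast of 1.2 kcal/mol for the gap by which the trifluoromethyl member would lie below the other, both barriers taken in electronic energy above the separated molecules at ωB97M-V/def2-TZVP//B3LYP-D3(BJ)/def2-SVP in the gas phase, came out 2.3 kcal/mol too large. Put as one difference between the members, the barrier in electronic energy above the separated molecules at ωB97M-V/def2-TZVP//B3LYP-D3(BJ)/def2-SVP in the gas phase of the difluoromethyl member lies 1.1 kcal/mol below that of the trifluoromethyl member.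

What do the two transition states look like? The charges are IAO charges and the bond orders are of Wiberg's kind, in the IAO basis, at B3LYP-D3(BJ)/def2-SVP. The changed group stands on C2. That atom shows a charge of -0.15 e on C2 at the transition state of the trifluoromethyl member, and beside it stands a charge of -0.13 e on C2 at the transition state of the difluoromethyl member.

How far have C3-C6 and O8-C2 come, and how do the other reacting atoms stand? The two members are about the same in the mean share of their change in bond order that the two forming bonds have made, the charge on C3, the charge on O8, the charge on C6 and the synchronicity, all at the transition state. The transition state is central in both members.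

Where does the step end? The trifluoromethyl member ends in `C[C@@H]1N(C)O[C@H](C(F)(F)F)C1(C)C`, and the difluoromethyl member ends in `C[C@H]1N(C)O[C@@H](C(F)F)C1(C)C`. The reaction energy in electronic energy between the separate, relaxed molecules of the two sides at ωB97M-V/def2-TZVP//B3LYP-D3(BJ)/def2-SVP in the gas phase for the difluoromethyl member, -32.1 kcal/mol, is lower than that for the trifluoromethyl member, -29.7 kcal/mol.

One question remains: what does the geometry's own level give for the pair? The barrier in electronic energy above the separated molecules at B3LYP-D3(BJ)/def2-SVP in the gas phase for the trifluoromethyl member, 12.6 kcal/mol, is higher than that for the difluoromethyl member, 11.5 kcal/mol.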